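`COC(=O)[N:7]=[N+:1]=[N-:6].CCCC[C:9]#[CH:2]>>CCCC[c:9]1[n:6][n:1][n:7](C(=O)OC)[cH:2]1`

`COC(=O)[N:7]=[N+:1]=[N-:6].FC(F)C[C:9]#[CH:2]>>COC(=O)[n:7]1[n:1][n:6][c:9](CC(F)F)[cH:2]1`

Taken from left to right as drawn, each of the two reactions is a 1,3-dipolar cycloaddition of an azide to an alkyne.

The propyl member and the difluoromethyl member start from one and the same azide: N7 carries the ester group and is joined through N1 to the end atom N6. On each left-hand side that azide stands beside a terminal alkyne with the triple bond C2-C9; C2 bears a hydrogen and C9 a carbon chain. Each right-hand side holds every atom of its left-hand side in one molecule, built around a five-membered triazole ring. The atoms of that ring, in order, are N7, N1, N6, C9 and C2. In both members the right-hand side has two bonds that the left-hand side has not: N7-C2 forms and N6-C9 forms. No bond between two atoms is gone. C2 and C9 stay joined, and the triple bond of the left-hand side stands there as a bond of the ring. C9 carries a methylene carbon in both members, on both sides of each reaction. The one group that is changed hangs on that methylene carbon: a propyl group in the propyl member, a difluoromethyl group in the difluoromethyl member. On each side it stands one carbon away from C9, an atom whose bonds change.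

Lower means further towards the negative; at 1.0 kcal/mol or less apart, two reaction energies are too close to call; reactants and products keep the structures optimised at B3LYP-D3(BJ)/def2-SVP, at whichever level their energy is computed; one definition serves both members: right-hand side less left-hand side, taken between the separate, relaxed molecules of the two sides; what is compared throughout is the electronic reaction energy in the gas phase.

Taken at B3LYP/def2-SVP, the reaction energy is -62.6 kcal/mol in the propyl member's case and -64.4 kcal/mol in the difluoromethyl member's: a difference of 1.8 kcal/mol, and the difluoromethyl member lies lower.

The propyl member has a reaction energy of -68.2 kcal/mol at B3LYP-D3(BJ)/def2-SVP, the difluoromethyl member one of -69.7 kcal/mol; the two differ by 1.5 kcal/mol, with the difluoromethyl member the lower.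

On paper, the difluoromethyl member's reaction forwards and the propyl member's backwards add up to an exchange, whose energy is the difluoromethyl member's reaction energy less the propyl member's.

The shifts from B3LYP/def2-SVP to B3LYP-D3(BJ)/def2-SVP are -5.6 kcal/mol (the propyl member) and -5.3 kcal/mol (the difluoromethyl member); the difference was -1.8 kcal/mol and becomes -1.5 kcal/mol: a change of 0.3 kcal/mol.

For 697 counted pairs from 504 reactions of the class, the median shift of a reaction energy is 6.4 kcal/mol in size, the median change of a difference 0.5 kcal/mol; eight in ten differences change by 1.0 kcal/mol or less; of 446 pairs with a lower member at B3LYP/def2-SVP, that member is still the lower at B3LYP-D3(BJ)/def2-SVP in 388, the other one in 4, and the call is too close in 54; this pair is one of the pairs counted for the class.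

For a pair of the class that was not counted, carry the difference at B3LYP/def2-SVP over unchanged; eight times out of ten the difference at B3LYP-D3(BJ)/def2-SVP lies within 1.0 kcal/mol of that; of the 446 ranked pairs the ranking survives in 388; one reaction energy alone shifts by 6.4 kcal/mol in the median, at least double the 0.5 kcal/mol of a difference; the accuracy of either level is not what these counts test.

Carried over unchanged, this pair's difference would be off by 0.3 kcal/mol, within the 1.0 kcal/mol allowed; at B3LYP/def2-SVP as at B3LYP-D3(BJ)/def2-SVP, the lower reaction energy belongs to the difluoromethyl member.

How often such an estimate holds was counted on some computed cases of the class; for further cases it may hold less often.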